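`[H]/N=[CH:1]/[C:2](=O)O.N[CH:7]=[O:5]`

Notes on the bonds to make and break at C1, C2, C7 and O5: `[H]/N=[CH:1]/[C:2](=O)O.N[CH:7]=[O:5]>>[H]/N=[CH:1]/[O:5][CH:7](N)[C:2](=O)O`. The steps of one class all share one pattern of changing bonds between the same elements; in this step a carbon-carbon bond forms, a carbon-oxygen bond forms, a carbon-carbon bond breaks and a carbon-oxygen double bond becomes a single bond; the members are steps that start from two molecules, taken from a public data set and computed anew. The sorting looks at the changing bonds and at which of them share an atom, at nothing beyond in the molecules; the members hold up to 10 non-hydrogen atoms. C2-C7 forms, C1-O5 forms, C2-C1 breaks, and C7-O5 drops to a single bond. The imine molecule, `[H]/N=[CH:1]/[C:2](=O)O`, is a two-carbon acid: C1 carries one hydrogen and a double bond to a nitrogen with a hydrogen of its own, and its third neighbour is C2, the carbon of a carboxylic acid group, with a carbonyl oxygen and a hydroxyl group on it. The other molecule, `N[CH:7]=[O:5]`, is formamide: C7 is the carbonyl carbon, with one hydrogen and an amino group on it, and O5 is the carbonyl oxygen. The reacting atoms are two bonded pairs, C1 with C2 in one molecule and C7 with O5 in the other. At the saddle point C1, C2, C7 and O5 form a ring of four atoms. The product is an open chain in which O5 is the new link between C1 and C7: C1 now bears the imine nitrogen, its hydrogen and O5, and C7 bears its hydrogen, the amino group, O5 and the carboxylic acid group through C2. Electronic energies in the gas phase, barriers from the separated molecules; both levels on geometries from B3LYP-D3(BJ)/def2-SVP. Between B3LYP-D3(BJ)/def2-SVP and ωB97M-V/def2-TZVP this step's barrier moves by +2.1 kcal/mol: from 68.7 kcal/mol to 70.8 kcal/mol. For that change the class's median is +3.8 kcal/mol over 73 steps computed alike; eight of ten lie between +2.1 kcal/mol and +5.8 kcal/mol; this step lies at the lower edge of that span. The barrier at ωB97M-V/def2-TZVP of a next step computed alike is estimated by its barrier at B3LYP-D3(BJ)/def2-SVP with the class's median added, give or take 2.0 kcal/mol: of the steps counted, eight of ten or more bear that out. With nothing added this step's barriers at B3LYP-D3(BJ)/def2-SVP and at ωB97M-V/def2-TZVP lie 2.1 kcal/mol apart; once the median is added the distance is 1.7 kcal/mol (the sum: 72.5 kcal/mol): within the allowance. This step is one of the 73 steps counted.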